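Start at the reactant end of the path, where every bond is as drawn on the left: `[CH3:5][OH:1].c1ccc(/[CH:7]=[N:3]/c2ncco2)cc1>>[CH2:5]=[O:1].c1ccc([CH2:7][NH:3]c2ncco2)cc1`. The step drawn here, read from left to right, is an uncatalysed transfer of two hydrogens from an alcohol to an imine.

Plain reading of the left side first. The alcohol `[CH3:5][OH:1]` has one carbon, C5, which bears O1, and the two hydrogens that move are H5 on C5 and H1 on O1. The imine `[CH:7](=[N:3]\c1ncco1)/c1ccccc1` carries a phenyl ring and a five-membered ring holding one nitrogen and one oxygen. C7 is the imine carbon and bears the phenyl ring; N3 is the imine nitrogen and bears the other ring. O1 starts with a single bond to C5, and N3 with a double bond to C7. On the right, the former H5 sits on C7 and the former H1 on N3, and the products are `C=O` and `c1ccc(CNc2ncco2)cc1`.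

So two bonds form, H5-C7 and H1-N3, and two break, H5-C5 and O1-H1. C5-O1 rises to a double bond and C7-N3 drops to a single bond. Each hydrogen passes from a heavy atom of the alcohol to a heavy atom of the imine: H5 from carbon to carbon, H1 from oxygen to nitrogen. That makes four bonds to hydrogen to track along the path.

Conventions for these notes: unless something else is named, an energy here is an electronic energy at B3LYP-D3(BJ)/def2-SVP in the gas phase, and a barrier is counted from the complex of the two partners. The bond orders are of Wiberg's kind, in the IAO basis.

Where does the transition state lie? The transition state lies at 52% of the stretch of the path in which the bonds change, and judged by how far the bond changes have come, the transition state is central. How many stages does the path run in? The path runs in one stage.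

For the saddle point, watch H5 with C5 and C7, and H1 with O1 and N3: at 52% of the stretch of the path in which the bonds change the electronic energy at B3LYP-D3(BJ)/def2-SVP in the gas phase is 35.6 kcal/mol above the complex of the two partners, with H5-C7 at 1.46 Å (bond order 0.38), H1-N3 at 1.17 Å (0.56), H5-C5 at 1.31 Å (0.54), O1-H1 at 1.32 Å (0.32). How high is that saddle point? In the calculation, the climb to it comes out as a barrier in electronic energy above the complex of the two partners at B3LYP-D3(BJ)/def2-SVP in the gas phase that comes to 35.6 kcal/mol. Beside it stands a barrier in electronic energy above the complex of the two partners at ωB97M-V/def2-TZVP//B3LYP-D3(BJ)/def2-SVP in the gas phase that comes to 38.6 kcal/mol.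

Do the four bonds to hydrogen change together or one after the other? O1-H1 reaches half of its change at 46% of the stretch of the path in which the bonds change, and H1-N3 reaches half of its change at 46% of that stretch. H5-C5 reaches half of its change at 55% of that stretch, and H5-C7 reaches half of its change at 57% of that stretch. Which pairs of bonds stand level at the transition state? At the transition state, O1-H1 and H1-N3 are about equally far along, and H5-C5 and H5-C7 are about equally far along at the transition state. And across those two pairs? At the transition state, O1-H1 is further along than H5-C5.

Now the new bonds H5-C7 and H1-N3 once more: at 98% of the stretch of the path in which the bonds change the electronic energy at B3LYP-D3(BJ)/def2-SVP in the gas phase is 17.4 kcal/mol above the complex of the two partners, with H5-C7 at 1.12 Å (bond order 0.84), H1-N3 at 1.02 Å (0.83), H5-C5 at 1.84 Å (0.07), O1-H1 at 1.76 Å (0.06). The point at 98% of that stretch is not the path's end: its energy stands 13.7 kcal/mol above the minimum at the product end of the path. The calculation gives a 3.7 kcal/mol reaction energy in electronic energy between the minima at the two ends of the path at B3LYP-D3(BJ)/def2-SVP in the gas phase.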